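`Cl[C:6]1=[CH:4][CH:1]=[CH:5]C1.O=C[C:8](F)=[CH2:3]`

Look at the bonds you have to make: C6-C8 forms and C5-C3 forms, and these two new bonds join the diene `ClC1=CC=CC1` to the alkene `C=C(F)C=O`. With labels the step is `Cl[C:6]1=[CH:4][CH:1]=[CH:5]C1.O=C[C:8](F)=[CH2:3]>>O=C[C@:8]1(F)[C@@:6]2(Cl)C[C@H:5]([CH:1]=[CH:4]2)[CH2:3]1`. Does anything break outright? Nothing does. Inside the diene, C6-C4 drops to a single bond and C1-C5 drops to a single bond, while C4-C1 rises to a double bond. In the alkene, C8-C3 drops to a single bond. Note where the groups stand: C6 bears the chlorine, C8 bears the fluorine and the aldehyde group, and C3 is a plain methylene end. The product is the bicyclic aldehyde `O=C[C@@]1(F)C[C@H]2C=C[C@]1(Cl)C2`.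

What does the saddle point look like? The reacting atoms form a ring of six atoms there; the approach is endo and the diene is s-cis. That saddle point and the minima on both sides were optimised at B3LYP-D3(BJ)/def2-SVP in the gas phase; each other level is a single point on those geometries.

Now you can put the questions. How high is the barrier? And by how much does that number differ once you name another level?

A convention comes ahead of any answer: unless something else is named, an energy here is an electronic energy at B3LYP-D3(BJ)/def2-SVP in the gas phase, and a barrier is counted from the separated molecules.

Take the shifts before the barriers. Keep the basis set and exchange the functional: set against B3LYP-D3(BJ)/def2-SVP, PBE0-D3(BJ)/def2-SVP//B3LYP-D3(BJ)/def2-SVP lowers the barrier, counted from the separated molecules, by 2.0 kcal/mol, both in electronic energy in the gas phase. Then take the triple-zeta single point: set against B3LYP-D3(BJ)/def2-SVP, PBE0-D3(BJ)/def2-TZVP//B3LYP-D3(BJ)/def2-SVP raises the barrier, counted from the separated molecules, by 1.3 kcal/mol, both in electronic energy in the gas phase.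

And the barriers themselves, in the same order of levels? The geometry's own level yields a barrier of 5.7 kcal/mol in electronic energy above the separated molecules at B3LYP-D3(BJ)/def2-SVP in the gas phase. Next you have a barrier of 3.6 kcal/mol in electronic energy above the separated molecules at PBE0-D3(BJ)/def2-SVP//B3LYP-D3(BJ)/def2-SVP in the gas phase. The third entry is a barrier of 6.9 kcal/mol in electronic energy above the separated molecules at PBE0-D3(BJ)/def2-TZVP//B3LYP-D3(BJ)/def2-SVP in the gas phase.

What about the energy of the whole step? The optimised structures give a reaction energy of -28.1 kcal/mol in electronic energy between the separate, relaxed molecules of the two sides at B3LYP-D3(BJ)/def2-SVP in the gas phase. The second level in the row has a reaction energy of -37.3 kcal/mol in electronic energy between the separate, relaxed molecules of the two sides at PBE0-D3(BJ)/def2-SVP//B3LYP-D3(BJ)/def2-SVP in the gas phase. For the third, the calculation finds a reaction energy of -31.6 kcal/mol in electronic energy between the separate, relaxed molecules of the two sides at PBE0-D3(BJ)/def2-TZVP//B3LYP-D3(BJ)/def2-SVP in the gas phase.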